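I read the bonds off the drawing: `CC(C)(C)/[C:4](C(=[OH+])[CH:5]=[CH2:2])=[CH:7]\C(F)(F)F>>CC(C)(C)[C:4]1=C(O)[CH+:5][CH2:2][C@H:7]1C(F)(F)F`. C2-C7 forms. That is the one new bond. C2-C5 drops to a single bond, and C4-C7 drops to a single bond. The carbon-oxygen double bond becomes a single bond too, and the oxygen ends as a hydroxyl group. C4 ends with a ring double bond to the carbon that bears this oxygen.

As drawn, from left to right, this step is a Nazarov cyclisation.

Now the neighbours. C7 carries the trifluoromethyl group and one hydrogen. C4 carries the tert-butyl group. C2 is a methylene end, and C5 holds one hydrogen. Between C4 and C5 stands the carbon with the protonated oxygen, and the formal positive charge sits on that oxygen. In the product the formal charge stands on C5. The ring in the product has five atoms.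

My questions are these. How far has C2-C7 come at the saddle point? Which of its two ends gives up electron density? How high is the climb, and where does the step end?

I take the geometry now. The optimised structure has C2-C7 measuring 2.24 Å at the transition state, against C2-C7 measuring 1.54 Å at the product end of the path. This saddle point has a single imaginary frequency of 339i cm-1.

I need a scale for the bonds. Here, by bond order is meant the Wiberg bond order in the IAO basis, by charge the IAO charge, at B3LYP-D3(BJ)/def2-SVP. C2-C7 stands at 34% of its change in bond order at the transition state. The saddle point carries a C2-C7 bond order of 0.35. The two drawn double bonds there carry a C2-C5 bond order of 1.48 and a C4-C7 bond order of 1.44. Where does that place the saddle point on the path? This is an early transition state. Does the path pause anywhere on the way? The path runs in one stage.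

Next I look at the two ends of the new bond. At the methylene end I have C2 with a charge of -0.12 e at the reactant end of the path and C2 with a charge of -0.15 e at the transition state. At the other end I have C7 with a charge of -0.14 e at the reactant end of the path and C7 with a charge of -0.11 e at the transition state.

Now the height. I fix the terms: what follows is free energy (low modes after Grimme, 1 atm) at ωB97M-V/def2-TZVP on geometries from B3LYP-D3(BJ)/def2-SVP in the gas phase wherever nothing else is named, with each barrier counted from the minimum at the reactant end of the path. The calculation gives a 14.6 kcal/mol barrier in free energy (low modes after Grimme, 1 atm) above the minimum at the reactant end of the path at ωB97M-V/def2-TZVP//B3LYP-D3(BJ)/def2-SVP in the gas phase.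

Does a continuum medium move the climb? Going from the gas phase to the SMD (solvation model based on density) continuum model of acetonitrile at B3LYP-D3(BJ)/def2-SVP, in electronic energy, lowers the barrier, counted from the reactant at its lowest located minimum, by 1.8 kcal/mol. Going from the gas phase to the SMD (solvation model based on density) continuum model of toluene at B3LYP-D3(BJ)/def2-SVP, in electronic energy, moves the barrier, counted from the reactant at its lowest located minimum, by 0.9 kcal/mol, which counts as about the same.

One question remains: where does the step end? The closed ring stands at a -19.8 kcal/mol reaction energy in free energy (low modes after Grimme, 1 atm) between the minima at the two ends of the path at ωB97M-V/def2-TZVP//B3LYP-D3(BJ)/def2-SVP in the gas phase.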